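`CO[c:2]1[cH:9][cH:1]o[cH:4]1.Brc1ccc(C[CH:7]=[O:8])cc1`

The bonds of this step change within a ring of six reacting atoms at the saddle point, C1, C9, C2, C4, O8 and C7, and the reaction as drawn is `CO[c:2]1[cH:9][cH:1]o[cH:4]1.Brc1ccc(C[CH:7]=[O:8])cc1>>CO[C:2]1=[CH:9][C@H:1]2O[C@@H:4]1[O:8][C@H:7]2Cc1ccc(Br)cc1`. As drawn, from left to right, this step is a hetero-Diels-Alder reaction of a diene with a heterodienophile.

The diene `CO[c:2]1[cH:9][cH:1]o[cH:4]1` is a ring of five atoms: one oxygen lies between C1 and C4, C1 is joined to C9, C9 to C2 and C2 to C4, and a methoxy group stands on C2. The heterodienophile `[O:8]=[CH:7]Cc1ccc(Br)cc1` has its carbonyl group at C7 and O8, and a methylene group links C7 to a bromophenyl ring. Reading the two sides against each other, C1-C7 forms and C4-O8 forms. In the same step, C7-O8 drops to a single bond, C1-C9 drops to a single bond, C2-C4 drops to a single bond, and C9-C2 rises to a double bond. In the product `CO[C:2]1=[CH:9][C@H:1]2O[C@@H:4]1[O:8][C@H:7]2Cc1ccc(Br)cc1`, three bridges join C1 and C4: the ring oxygen, the pair C9 and C2, and the pair C7 and O8. The transition state of this step is endo.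

The saddle point and the minima on both sides were optimised at B3LYP-D3(BJ)/def2-SVP, and every other level here is a single point on those geometries. How high is the barrier at the level of the geometry? What do the other levels give for it? And how large is the difference at each of them?

Unless something else is named, an energy here is an electronic energy at B3LYP-D3(BJ)/def2-SVP in the gas phase and a barrier is counted from the separated molecules. In the calculation, the step has a barrier that comes to 19.2 kcal/mol above the separated molecules, in electronic energy at B3LYP-D3(BJ)/def2-SVP in the gas phase. A single point gives a barrier that comes to 23.5 kcal/mol above the separated molecules, in electronic energy at B3LYP-D3(BJ)/def2-TZVP//B3LYP-D3(BJ)/def2-SVP in the gas phase. Next comes a barrier that comes to 24.6 kcal/mol above the separated molecules, in electronic energy at M06-2X/def2-TZVP//B3LYP-D3(BJ)/def2-SVP in the gas phase. Then stands a barrier that comes to 22.6 kcal/mol above the separated molecules, in electronic energy at ωB97M-V/def2-TZVP//B3LYP-D3(BJ)/def2-SVP in the gas phase, and the last of these levels gives a barrier that comes to 24.8 kcal/mol above the separated molecules, in electronic energy at ωB97X-D/def2-TZVP//B3LYP-D3(BJ)/def2-SVP in the gas phase.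

What energy separates the two sides of the reaction? The calculation yields a reaction energy that comes to -0.8 kcal/mol between the separate, relaxed molecules of the two sides, in electronic energy at B3LYP-D3(BJ)/def2-SVP in the gas phase. A single point gives a reaction energy that comes to 2.9 kcal/mol between the separate, relaxed molecules of the two sides, in electronic energy at B3LYP-D3(BJ)/def2-TZVP//B3LYP-D3(BJ)/def2-SVP in the gas phase. The next entry is a reaction energy that comes to -3.8 kcal/mol between the separate, relaxed molecules of the two sides, in electronic energy at M06-2X/def2-TZVP//B3LYP-D3(BJ)/def2-SVP in the gas phase. Then stands a reaction energy that comes to -5.6 kcal/mol between the separate, relaxed molecules of the two sides, in electronic energy at ωB97M-V/def2-TZVP//B3LYP-D3(BJ)/def2-SVP in the gas phase, and the series closes with a reaction energy that comes to -2.5 kcal/mol between the separate, relaxed molecules of the two sides, in electronic energy at ωB97X-D/def2-TZVP//B3LYP-D3(BJ)/def2-SVP in the gas phase.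

Now the differences in the barrier, level by level, in the same order. Going from B3LYP-D3(BJ)/def2-SVP to B3LYP-D3(BJ)/def2-TZVP//B3LYP-D3(BJ)/def2-SVP, in electronic energy in the gas phase, raises the barrier, counted from the separated molecules, by 4.3 kcal/mol. Next, going from B3LYP-D3(BJ)/def2-SVP to M06-2X/def2-TZVP//B3LYP-D3(BJ)/def2-SVP, in electronic energy in the gas phase, raises the barrier, counted from the separated molecules, by 5.4 kcal/mol. Then, going from B3LYP-D3(BJ)/def2-SVP to ωB97M-V/def2-TZVP//B3LYP-D3(BJ)/def2-SVP, in electronic energy in the gas phase, raises the barrier, counted from the separated molecules, by 3.4 kcal/mol. Lastly, going from B3LYP-D3(BJ)/def2-SVP to ωB97X-D/def2-TZVP//B3LYP-D3(BJ)/def2-SVP, in electronic energy in the gas phase, raises the barrier, counted from the separated molecules, by 5.6 kcal/mol.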